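On seeing a bromide ion next to bromomethane, the forecaster thought at once of a substitution in which a molecule is turned into a copy of itself. The drawn reaction is `[Br-:4].[CH3:7][Br:3]>>[Br:4][CH3:7].[Br-:3]`. A free bromide, Br4, comes in with a formal negative charge. The methyl carbon C7 bears three hydrogens and one bromine, Br3. Two bonds change: Br4-C7 forms and C7-Br3 breaks. What leaves is again a bromide ion, and what stays is again bromomethane, so both sides of the arrow look alike on the page.

From that likeness the forecaster reasoned that the energy profile should be symmetric. It reasoned that the saddle point would therefore sit midway along the path, and that the two carbon-bromine distances there should be equal. To the forecaster the position could only be called central.

On the barrier, the forecaster argued that a carbon with only hydrogens around it would leave the approach of the incoming bromide open. It expected no neighbouring group to help or hurt the arrangement with five partners around carbon. The forecaster also thought that the polar medium would stabilise the free bromide against the spread-out charge of the transition state, and that this should push the barrier up. Its guessed figure was counted from the separated molecules.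

For the lengths, the forecaster started from what it thought a normal carbon-bromine single bond should be. It reasoned that each partial bond would be stretched beyond that, since each bromine was pictured as sharing the negative charge while the carbon flattened. It expected one and the same value for both distances.

Now to what the calculation gives, beginning with names: partner A is `[Br-]`, which bears Br4, and partner B is `CBr`, which bears Br3 and C7. The starting geometry has C7-Br3 measuring 1.97 Å at the reactant end of the path. At the saddle point the calculation finds Br4-C7 measuring 2.52 Å at the transition state. On this forming bond, the forecast of 2.45 Å for Br4-C7 came out 0.07 Å too short, which counts as a hit. The departing bromine is the next thing to look at, and the calculation gives C7-Br3 measuring 2.52 Å. On this breaking bond, the forecast of 2.45 Å for C7-Br3 came out 0.07 Å too short, which counts as a hit. The vibration that carries the system over the top appears as a single imaginary frequency of 406i cm-1, and within it Br4-C7 makes up 50% of the stretching of the two forming and breaking bonds in the imaginary mode.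

A length alone does not tell a bench chemist how much bonding is left, and bond orders and charges speak to that. A word on definitions: by bond order is meant the Wiberg bond order in the IAO basis, by charge the IAO charge, at B3LYP-D3(BJ)/ma-def2-SVP (with p functions on hydrogen). The calculation gives a bond order of 0.46 for Br4-C7 at the transition state and a bond order of 0.46 for C7-Br3. As for the charge, the incoming atom starts as Br4 with a charge of -0.99 e at the reactant end of the path and is found as Br4 with a charge of -0.65 e at the transition state. The leaving atom starts as Br3 with a charge of -0.12 e at the reactant end of the path and is found as Br3 with a charge of -0.65 e at the transition state. Counted by molecule, partner A has given up 0.35 e of charge at the transition state. As a measure of the distance travelled along the path, the two forming and breaking bonds have made 50% of their change in bond order on average at the transition state. On the position of the saddle point, the blind forecast that the transition state would be central holds: the saddle point is central.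

That leaves the energies, and how they are counted needs saying once: barriers are counted from the separated molecules; the geometries were optimised in that medium too; unless something else is named they are given in electronic energy, in a conductor-like polarizable continuum model of acetonitrile, at ωB97M-V/def2-TZVP//B3LYP-D3(BJ)/ma-def2-SVP (with p functions on hydrogen). Between the two ends the calculation gives a 0.0 kcal/mol reaction energy in electronic energy between the separate, relaxed molecules of the two sides at ωB97M-V/def2-TZVP//B3LYP-D3(BJ)/ma-def2-SVP (with p functions on hydrogen) in a conductor-like polarizable continuum model of acetonitrile. For the climb to the saddle point it gives a barrier of 17.6 kcal/mol in electronic energy above the separated molecules at ωB97M-V/def2-TZVP//B3LYP-D3(BJ)/ma-def2-SVP (with p functions on hydrogen) in a conductor-like polarizable continuum model of acetonitrile. On this height, the blind forecast of 13.0 kcal/mol for the barrier in electronic energy above the separated molecules at ωB97M-V/def2-TZVP//B3LYP-D3(BJ)/ma-def2-SVP (with p functions on hydrogen) in a conductor-like polarizable continuum model of acetonitrile came out 4.6 kcal/mol too low.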